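Student: How close can somebody come to the barrier and the transition state of this step from the bare structures alone?

Tutor: Let us start with what the forecaster had. It could see the structures, the bonds that change, the level, the medium and the question asked, and it could see no number of the calculation. Here is the drawing that lay in front of it: `C1CC1[C:9]#[N+:3][O-:2].N#C[C:4]#[C:1]C#N>>N#C[c:4]1[c:9](C2CC2)[n:3][o:2][c:1]1C#N`. As drawn, from left to right, this step is a 1,3-dipolar cycloaddition of a nitrile oxide to an alkyne. Partner A is `[O-:2][N+:3]#[C:9]C1CC1`, which bears O2, N3 and C9, and partner B is `N#C[C:4]#[C:1]C#N`, which bears C1 and C4.

Read the drawing slowly. C9 carries the cyclopropyl group, and C4 and C1 each carry a cyano group. Two bonds form, C9-C4 and O2-C1, and the product holds O2, N3, C9, C4 and C1 in a ring of five atoms. Partner B is symmetric as drawn.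

Now follow the forecaster's thinking. The forecaster reasoned that the two cyano groups made partner B very electron-poor. It reasoned that the cyclopropyl group on C9 made partner A a reasonably electron-rich dipole. The forecaster argued that this pairing should give strong orbital interaction and keep the barrier down. It expected the cyclopropyl group to raise the barrier slightly. The forecaster expected the ring closure to release a great deal of energy, and it reasoned that this would push the transition state early. The forecaster reasoned that a symmetric partner B should give two new bonds close in length. It expected C9-C4 to come out a little shorter than O2-C1.

Student: So what does the saddle point look like?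

Tutor: We can take it one contact at a time. The saddle point on this path has a single imaginary frequency of 391i cm-1, and the path runs in one stage. For the carbon-carbon contact, the optimised structure has C9-C4 measuring 2.24 Å at the transition state. The forecast of 2.20 Å for C9-C4 proved 0.04 Å too short, which counts as a hit. Turn to the carbon-oxygen contact, which has O2-C1 measuring 2.20 Å. The forecast of 2.32 Å for O2-C1 proved 0.12 Å too long, which counts as a hit. For scale, the ring has C9-C4 measuring 1.44 Å at the product end of the path and O2-C1 measuring 1.34 Å.

Student: And how far along the path does that put the bonds?

Tutor: For that question we need one definition: by bond order is meant the Wiberg bond order in the IAO basis, by charge the IAO charge, at B3LYP-D3(BJ)/def2-SVP. With it in hand, the bond order of C9-C4 at the transition state, 0.25, and that of O2-C1, 0.23, are about the same. Three bonds present in the partners stand at N3-O2 with a bond order of 1.42 at the transition state, C9-N3 with a bond order of 2.12 and C4-C1 with a bond order of 2.27. C9-C4 has made 21% of its change in bond order, and O2-C1 has made 19% of its change in bond order. The saddle point carries a synchronicity of 0.97 at the transition state. On average the two forming bonds stand at 20% of their change in bond order at the transition state. The blind forecast that the transition state would be early holds: the saddle point is early.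

Student: What about charge between the two molecules?

Tutor: Look at each partner as a whole. Partner A has given up 0.17 e of charge at the transition state, and partner B has taken up 0.17 e of charge at the transition state.

Student: That leaves the energy. How high is the climb?

Tutor: Let us fix the terms for that. What follows is electronic energy with zero-point energy at ωB97M-V/def2-TZVP on geometries from B3LYP-D3(BJ)/def2-SVP in the gas phase, with each barrier counted from the separated molecules, wherever nothing else is named. The whole step comes with a reaction energy of -80.6 kcal/mol between the separate, relaxed molecules of the two sides, in electronic energy with zero-point energy at ωB97M-V/def2-TZVP//B3LYP-D3(BJ)/def2-SVP in the gas phase. Reaching the saddle point bends both partners, and the electronic distortion energy of partner A at B3LYP-D3(BJ)/def2-SVP in the gas phase, 15.1 kcal/mol, is larger than that of partner B, 9.7 kcal/mol. Set against the attraction between them, the 15.1 kcal/mol of electronic energy to distort partner A, the 9.7 kcal/mol of electronic energy to distort partner B and the electronic interaction energy of -19.3 kcal/mol between them add up to the barrier of 5.5 kcal/mol in electronic energy above the separated molecules at B3LYP-D3(BJ)/def2-SVP in the gas phase. Now compare the methods on the same geometries. One set of structures, the saddle point and the minima on both sides as optimised at B3LYP-D3(BJ)/def2-SVP, gives a barrier in electronic energy with zero-point energy above the separated molecules in the gas phase of 6.0 kcal/mol at B3LYP-D3(BJ)/def2-SVP, 4.2 kcal/mol at B3LYP-D3(BJ)/6-31G(d), 10.3 kcal/mol at M06-2X/6-311+G(d,p), 5.5 kcal/mol at PBE0-D3(BJ)/def2-SVP and 8.5 kcal/mol at ωB97M-V/def2-TZVP. The blind forecast of 11.0 kcal/mol for the barrier in electronic energy with zero-point energy above the separated molecules at ωB97M-V/def2-TZVP//B3LYP-D3(BJ)/def2-SVP in the gas phase proved 2.5 kcal/mol too high.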